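`O=[C:2]=[CH:7]F.COC(=O)[CH:4]=[O:3]`

Notes to self on fluoroketene and four aldehydes. Look at the reacting atoms as drawn. In the ketene `O=[C:2]=[CH:7]F`, C7 bears the fluorine and one hydrogen, and C2 next to it bears the ketene oxygen. In the aldehyde, C4 bears O3, one hydrogen and the group that varies, and that group sits directly on a reacting atom. The ketene stays the same throughout. The aldehyde changes: methoxycarbonyl in `COC(=O)C=O`, trifluoromethyl in `O=CC(F)(F)F`, methyl in `CC=O`, tert-butyl in `CC(C)(C)C=O`.

Sample case, methoxycarbonyl: `O=[C:2]=[CH:7]F.COC(=O)[CH:4]=[O:3]>>COC(=O)[C@@H:4]1[C@@H:7](F)[C:2](=O)[O:3]1`. In every member two bonds form, C7-C4 and C2-O3. C7-C2 drops to a single bond, and C4-O3 drops to a single bond. Each product carries a four-membered ring, `C[C@H:4]1[O:3][C:2](=O)[C@@H:7]1F` for the methyl case. Sorting the groups as drawn: methoxycarbonyl and trifluoromethyl put oxygen or fluorine on the carbon attached to C4, while methyl and tert-butyl carry carbon and hydrogen there.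

From the structures the forecaster reasoned that an electron-poor aldehyde carbonyl would help the closure. It reasoned that C4 would then accept electron density from C7 more readily. The forecaster judged that donating groups would do the opposite. The forecaster expected that the trifluoromethyl group would give the lowest barrier, since it should be the strongest inductive withdrawer with no competing conjugation. It reasoned that the methoxycarbonyl group would come second, since it should withdraw too and conjugate with the carbonyl. The methyl group should come third, with weak donation and small size. The forecaster expected that the tert-butyl group would have the highest barrier, since it should donate like methyl and also obstruct the forming C7-C4 bond.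

Convention for everything below: energies are given in electronic energy at ωB97M-V/def2-TZVP//B3LYP-D3(BJ)/def2-SVP in the gas phase, unless something else is named, and a barrier is counted from the separated molecules.

Now the four barriers. The blind forecast that the barriers would rise in the order the trifluoromethyl member, the methoxycarbonyl member, the methyl member and the tert-butyl member stays open: the calculation does not settle it: in rising order of the barrier in electronic energy above the separated molecules at ωB97M-V/def2-TZVP//B3LYP-D3(BJ)/def2-SVP in the gas phase: the methoxycarbonyl member, 10.9 kcal/mol, and the tert-butyl member, 11.0 kcal/mol, and the trifluoromethyl member, 11.1 kcal/mol, and the methyl member, 11.7 kcal/mol, about the same. Together they span a range of 0.8 kcal/mol between the lowest and the highest value of the barrier in electronic energy above the separated molecules at ωB97M-V/def2-TZVP//B3LYP-D3(BJ)/def2-SVP in the gas phase in the series.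

Next quantity: the reaction energy. In rising order of the reaction energy in electronic energy between the separate, relaxed molecules of the two sides at ωB97M-V/def2-TZVP//B3LYP-D3(BJ)/def2-SVP in the gas phase: the trifluoromethyl member, -49.3 kcal/mol; the methoxycarbonyl member, -47.5 kcal/mol; the tert-butyl member, -45.4 kcal/mol, and the methyl member, -45.0 kcal/mol, about the same.

Then the electronic side of the saddle point, where the charges are IAO charges and the bond orders are of Wiberg's kind, in the IAO basis, at B3LYP-D3(BJ)/def2-SVP. Start at C4. In rising order of the charge on C4 at the transition state: the methoxycarbonyl member, 0.17 e, and the trifluoromethyl member, 0.17 e, about the same; the methyl member, 0.23 e, and the tert-butyl member, 0.23 e, about the same. Across the forming bond, on the ketene side, in rising order of the charge on C7 at the transition state: the methyl member, -0.05 e, and the tert-butyl member, -0.05 e, about the same; the trifluoromethyl member, -0.02 e, and the methoxycarbonyl member, -0.01 e, about the same.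

Now the pair C2 and O3, member by member. The calculation has a charge of 0.43 e on C2 at the transition state of the methoxycarbonyl member alongside a charge of -0.37 e on O3. Then comes a charge of 0.44 e on C2 at the transition state of the trifluoromethyl member alongside a charge of -0.40 e on O3. Then comes a charge of 0.41 e on C2 at the transition state of the methyl member alongside a charge of -0.34 e on O3. Then comes a charge of 0.41 e on C2 at the transition state of the tert-butyl member alongside a charge of -0.35 e on O3.

How evenly do the two forming bonds change? In rising order of the synchronicity at the transition state: the methyl member, 0.73, and the tert-butyl member, 0.74, about the same; the methoxycarbonyl member, 0.90, and the trifluoromethyl member, 0.92, about the same.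

And how far along is the saddle point? The transition state is early in all four members. In numbers, the two forming bonds have made 28% of their change in bond order on average at the transition state of the methoxycarbonyl member, and the two forming bonds have made 27% of their change in bond order on average at the transition state of the trifluoromethyl member. For the two alkyl cases, the two forming bonds have made 32% of their change in bond order on average at the transition state of the methyl member, and the two forming bonds have made 32% of their change in bond order on average at the transition state of the tert-butyl member.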